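In `F[C:2](=[CH2:4])[CH2:3][CH2:8][C:6](F)=[CH2:9]>>F[C:2]([CH2:4][CH2:9][C:6](F)=[CH2:8])=[CH2:3]`, the bond C4-C9 has to form and the bond C3-C8 has to break. The step drawn here, read from left to right, is a Cope rearrangement.

The reactant `C=C(F)CCC(=C)F` is an open chain of six carbons with a double bond at each end. Read along the labels, the chain runs C4, C2, C3, C8, C6, C9. C4 and C9 are the methylene ends, each doubly bonded to its neighbour, and they have no bond between them as drawn. C3 and C8 are the two methylene groups in the middle of the chain, joined by the single bond that is lost. C2 and C6 are the inner alkene carbons. Each of them bears one fluorine atom and no hydrogen. Fluorine is the only substituent on the chain, and the two halves are alike as drawn: C2 answers to C6, C3 to C8, C4 to C9.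

The double bonds change as well. C4-C2 drops to a single bond and C6-C9 drops to a single bond, while C2-C3 rises to a double bond and C8-C6 rises to a double bond. At the saddle point the six reacting atoms form a ring, in a chair shape. In the product `C=C(F)CCC(=C)F`, the new bond C4-C9 stands at the centre of the chain, and C3 and C8 are now the methylene ends. The plain structure is identical to that of the reactant, and the labels alone tell the two apart.

Gas phase, electronic energies, barriers from the reactant at its lowest located minimum; the geometries come from B3LYP-D3(BJ)/def2-SVP. The barrier of this step: 37.6 kcal/mol at B3LYP/def2-SVP; 35.3 kcal/mol at B3LYP-D3(BJ)/def2-SVP; the move, -2.3 kcal/mol. That move has a median of -2.6 kcal/mol in its class (506 steps computed alike) and runs from -5.0 kcal/mol to -1.6 kcal/mol in eight of ten: this step lies inside that span. A next step of this class computed alike: its barrier at B3LYP/def2-SVP plus the class's median, give or take 2.4 kcal/mol, is what to expect at B3LYP-D3(BJ)/def2-SVP: it held in eight of ten or more of these steps. For this step too the sum came within the allowance: 35.0 kcal/mol, 0.3 kcal/mol from its barrier at B3LYP-D3(BJ)/def2-SVP.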